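Look at the groups around the reacting atoms in `C[N+:7](C)([C@@H:5](C1OCCO1)[CH:2]=[CH2:9])[O-:8]>>C[N:7](C)[O:8][CH2:9]/[CH:2]=[CH:5]/C1OCCO1`. On the left, N7 carries two methyl groups and O8, with a formal plus charge on N7 and a formal minus charge on O8. N7 is also bonded to C5. That carbon bears a ring of five atoms, two of them oxygen, and a vinyl group whose carbons are C2 and C9. What changes on the way to the right side? The new bond C9-O8 forms and C5-N7 breaks. C2-C5 rises to a double bond and C9-C2 drops to a single bond. On the right, N7 and O8 carry no formal charge, and the ring with two oxygens is still attached to C5.

The step drawn here, read from left to right, is a [2,3]-Meisenheimer rearrangement of an allylic amine oxide.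

The saddle point and the minima on both sides were optimised at B3LYP-D3(BJ)/def2-SVP, and every other level you meet here is a single point on those geometries. Three questions are open. How high is the barrier at that level? How far does the number differ from level to level? And what reaction energy does each level give? Unless something else is named, barriers are counted from the reactant at its lowest located minimum and given in electronic energy, in the gas phase, at B3LYP-D3(BJ)/def2-SVP.

Take the shifts before the barriers, beginning with the dispersion term. At B3LYP-D3(BJ)/def2-SVP, in electronic energy, the D3(BJ) dispersion term moves the barrier, counted from the reactant at its lowest located minimum, by 0.5 kcal/mol: the two values count as about the same. Next comes a change of basis set alone: from B3LYP-D3(BJ)/def2-SVP to B3LYP-D3(BJ)/def2-TZVP//B3LYP-D3(BJ)/def2-SVP the barrier, counted from the reactant at its lowest located minimum, rises by 2.3 kcal/mol; both barriers are in electronic energy in the gas phase. Now take another level. From B3LYP-D3(BJ)/def2-SVP to PBE0-D3(BJ)/def2-TZVP//B3LYP-D3(BJ)/def2-SVP the barrier, counted from the reactant at its lowest located minimum, rises by 5.4 kcal/mol; both barriers are in electronic energy in the gas phase. And the next one? From B3LYP-D3(BJ)/def2-SVP to ωB97X-D/def2-TZVP//B3LYP-D3(BJ)/def2-SVP the barrier, counted from the reactant at its lowest located minimum, rises by 9.0 kcal/mol; both barriers are in electronic energy in the gas phase. The last level of the set has a basis set of its own as well. From B3LYP-D3(BJ)/def2-SVP to M06-2X/6-31G(d)//B3LYP-D3(BJ)/def2-SVP the barrier, counted from the reactant at its lowest located minimum, rises by 10.8 kcal/mol; both barriers are in electronic energy in the gas phase.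

Now for the barriers themselves, in the same order of levels. The calculation gives this step a 9.7 kcal/mol barrier above the reactant at its lowest located minimum, in electronic energy at B3LYP-D3(BJ)/def2-SVP in the gas phase. Leave out the dispersion term and you find a 9.2 kcal/mol barrier above the reactant at its lowest located minimum, in electronic energy at B3LYP/def2-SVP//B3LYP-D3(BJ)/def2-SVP in the gas phase. Next in line stands a 12.0 kcal/mol barrier above the reactant at its lowest located minimum, in electronic energy at B3LYP-D3(BJ)/def2-TZVP//B3LYP-D3(BJ)/def2-SVP in the gas phase. Then you meet a 15.1 kcal/mol barrier above the reactant at its lowest located minimum, in electronic energy at PBE0-D3(BJ)/def2-TZVP//B3LYP-D3(BJ)/def2-SVP in the gas phase. After that comes an 18.7 kcal/mol barrier above the reactant at its lowest located minimum, in electronic energy at ωB97X-D/def2-TZVP//B3LYP-D3(BJ)/def2-SVP in the gas phase. The list closes with a 20.5 kcal/mol barrier above the reactant at its lowest located minimum, in electronic energy at M06-2X/6-31G(d)//B3LYP-D3(BJ)/def2-SVP in the gas phase.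

What about the two ends of the path, reactant and product? Keep the same order of levels once more. You start from a reaction energy of -14.6 kcal/mol between the reactant and the product, each at its lowest located minimum, in electronic energy at B3LYP-D3(BJ)/def2-SVP in the gas phase. Leave out the dispersion term and the step shows a reaction energy of -19.7 kcal/mol between the reactant and the product, each at its lowest located minimum, in electronic energy at B3LYP/def2-SVP//B3LYP-D3(BJ)/def2-SVP in the gas phase. Next you have a reaction energy of -12.1 kcal/mol between the reactant and the product, each at its lowest located minimum, in electronic energy at B3LYP-D3(BJ)/def2-TZVP//B3LYP-D3(BJ)/def2-SVP in the gas phase. Then stands a reaction energy of -12.3 kcal/mol between the reactant and the product, each at its lowest located minimum, in electronic energy at PBE0-D3(BJ)/def2-TZVP//B3LYP-D3(BJ)/def2-SVP in the gas phase. After it you read a reaction energy of -12.3 kcal/mol between the reactant and the product, each at its lowest located minimum, in electronic energy at ωB97X-D/def2-TZVP//B3LYP-D3(BJ)/def2-SVP in the gas phase. Closing the set, the calculation has a reaction energy of -14.4 kcal/mol between the reactant and the product, each at its lowest located minimum, in electronic energy at M06-2X/6-31G(d)//B3LYP-D3(BJ)/def2-SVP in the gas phase.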